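Notes to self on one step. The forecaster could see the structures, the bonds that change, the level and the medium; it could see no number from the calculation: no energy, no length, no bond order, no charge.

The step as drawn: `CC(C)=[C:7]1[O:2][C:9](=O)[C@H:3]1c1ccoc1>>CC(C)=[C:7]=[O:2].O=[C:9]=[CH:3]c1ccoc1`. As drawn, from left to right, this step is a [2+2] cycloreversion of a 4-alkylidene beta-lactone to two ketenes.

Left side first. The reactant is built on a four-membered ring with one oxygen in it. Going round the ring, C3 is joined to C7, C7 to O2, O2 to C9 and C9 back to C3. C7 carries the exocyclic double bond to the carbon with the two methyl groups. C9 carries the carbonyl oxygen. C3 carries a hydrogen and the furan ring, and it is the stereocentre of the drawing.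

On the right, `CC(C)=[C:7]=[O:2]` takes C7 and O2 along with the two methyl groups, and `O=[C:9]=[CH:3]c1ccoc1` takes C9, C3 and the furan ring. O2 leaves the ring as the oxygen of the first of these, and the carbonyl oxygen stays on C9. C7 keeps its double bond to the carbon with the methyl groups. Two bonds of the ring have to go: C3-C7 breaks and C9-O2 breaks. The other two ring bonds stay: O2-C7 rises to a double bond and C3-C9 rises to a double bond. Each fragment ends as a ketene. No bond forms between atoms that were apart, as drawn.

Now the forecaster's side, before any number. The forecaster reasoned that the whole cost would be the two sigma bonds lost, offset only by the two ketene pi systems. The forecaster argued that the transition state would need extended bonds in a four-center arrangement, and that this would add to the cost. It expected the two methyl groups to stabilise the emerging dimethylketene fragment. It expected the other fragment to gain conjugation between the nascent ketene and the furan ring on C3. The forecaster judged that this help would count for something, and that the cost would still dominate. The forecaster reasoned that the step would be endothermic, and that the transition state should lie late for that reason. It expected both bonds to be elongated there, with C9-O2 stretched more than C3-C7. The forecaster concluded with one figure for the barrier and one length for each bond.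

My order from here: energies, then lengths, then the look of the saddle point.

Energies. What follows is electronic energy at ωB97M-V/def2-TZVP on geometries from B3LYP-D3(BJ)/def2-SVP in the gas phase wherever nothing else is named, with each barrier counted from the reactant at its lowest located minimum. For the whole step the calculation has a reaction energy of 33.1 kcal/mol in electronic energy between the separate, relaxed molecules of the two sides at ωB97M-V/def2-TZVP//B3LYP-D3(BJ)/def2-SVP in the gas phase. For the climb, the barrier in electronic energy above the reactant at its lowest located minimum in the gas phase, always with the saddle point and the minima on both sides as optimised at B3LYP-D3(BJ)/def2-SVP, comes to 52.0 kcal/mol at B3LYP-D3(BJ)/def2-SVP, 58.4 kcal/mol at M06-2X/6-31G(d), 56.4 kcal/mol at PBE0-D3(BJ)/def2-SVP, 55.7 kcal/mol at ωB97X-D/6-311+G(d,p) and 55.9 kcal/mol at ωB97M-V/def2-TZVP. The blind forecast of 40.0 kcal/mol for the barrier in electronic energy above the reactant at its lowest located minimum at ωB97M-V/def2-TZVP//B3LYP-D3(BJ)/def2-SVP in the gas phase was 15.9 kcal/mol too low.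

Now the surroundings. Going from the gas phase to a conductor-like polarizable continuum model of acetonitrile at B3LYP-D3(BJ)/def2-SVP, in electronic energy, lowers the barrier, counted from the reactant at its lowest located minimum, by 3.3 kcal/mol, and going from the gas phase to the SMD (solvation model based on density) continuum model of acetonitrile at B3LYP-D3(BJ)/def2-SVP, in electronic energy, lowers the barrier, counted from the reactant at its lowest located minimum, by 2.7 kcal/mol. Next, going from the gas phase to a conductor-like polarizable continuum model of toluene at B3LYP-D3(BJ)/def2-SVP, in electronic energy, lowers the barrier, counted from the reactant at its lowest located minimum, by 1.6 kcal/mol, and going from the gas phase to the SMD (solvation model based on density) continuum model of toluene at B3LYP-D3(BJ)/def2-SVP, in electronic energy, moves the barrier, counted from the reactant at its lowest located minimum, by 0.6 kcal/mol, which counts as about the same.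

Then the geometry, one breaking bond at a time. The optimised structures put C3-C7 at 1.51 Å at the reactant end of the path and C3-C7 at 1.61 Å at the transition state. The forecast of 1.90 Å for C3-C7 was 0.29 Å too long. For the carbon-oxygen bond of the ring, the same structures put C9-O2 at 1.38 Å at the reactant end of the path and C9-O2 at 2.47 Å at the transition state. The forecast of 2.30 Å for C9-O2 was 0.17 Å too short.

On to the electrons. By bond order is meant the Wiberg bond order in the IAO basis, by charge the IAO charge, at B3LYP-D3(BJ)/def2-SVP. The two breaking bonds show a C3-C7 bond order of 0.76 at the transition state and a C9-O2 bond order of 0.14. The two ring bonds headed for double bonds show a C3-C9 bond order of 1.13 and an O2-C7 bond order of 1.40. For charges the calculation has -0.33 e on O2 at the reactant end of the path and -0.58 e on O2 at the transition state. Beside them stand 0.16 e on C7 at the reactant end of the path and 0.25 e on C7 at the transition state.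

The path as a whole: the path runs in one stage, and along the path C9-O2 changes before C3-C7. Progress of each breaking bond next. C3-C7 has covered 23% of the way to its product bond order at the transition state, and C9-O2 has covered 87% of the way to its product bond order. On average the two breaking bonds stand at 55% of their change in bond order. The blind forecast that the transition state would be late does not hold: the saddle point is central.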